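`C/[N:9]=[N+:3](\C)[N-:7]C.C[C:4]#[C:8]Br`

Notes to self, reading off the drawing. All three nitrogens of the chain carry a methyl group, one each on N9, N3 and N7, and the two alkyne carbons differ: C4 bears a methyl group and C8 bears a bromine. The step as drawn is `C/[N:9]=[N+:3](\C)[N-:7]C.C[C:4]#[C:8]Br>>C[N:9]1[N:3](C)[N:7](C)[C:8](Br)=[C:4]1C`. As drawn, from left to right, this step is a 1,3-dipolar cycloaddition of an azimine to an alkyne.

The azimine is an open chain of three nitrogens. N9 is joined to N3 by a double bond, and N3 is joined to N7 by a single bond. The formal plus charge stands on the middle atom, N3, and the formal minus charge stands on N7, an end of the chain. The two charges cancel, and the molecule is neutral overall. N9, the other end, bears no formal charge.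

The alkyne is unsymmetrical, with its triple bond between C4 and C8 and one substituent on each carbon.

Two bonds form, each joining an end of the chain to an alkyne carbon. N9-C4 forms at the carbon with the methyl group, and N7-C8 forms at the carbon with the bromine. This drawing pairs the atoms that way; the opposite pairing gives the same product, and these notes leave it alone. In the same step, N9-N3 drops to a single bond and C4-C8 drops to a double bond.

New in the product is a five-membered ring of three nitrogens and two carbons, closed by those two bonds. Its one double bond lies between the two carbons, and the formal charges are gone. N9 now bears C4, and N7 now bears C8.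

Counted from the separated molecules: electronic energies, gas phase, geometries from B3LYP-D3(BJ)/def2-SVP throughout. Between B3LYP/def2-SVP and B3LYP-D3(BJ)/def2-SVP this step's barrier moves by -9.2 kcal/mol: from 30.7 kcal/mol to 21.5 kcal/mol. Eight of ten of the 255 steps of its class computed alike show a move between -10.2 kcal/mol and -7.4 kcal/mol, with a median of -8.8 kcal/mol: this step lies inside that span. The barrier at B3LYP/def2-SVP with the class's median added came within 1.4 kcal/mol of the barrier at B3LYP-D3(BJ)/def2-SVP in eight of ten or more of these steps: allow for as much on a next step of the class. For this step the sum is 21.9 kcal/mol and the barrier at B3LYP-D3(BJ)/def2-SVP 21.5 kcal/mol: 0.4 kcal/mol apart, within the allowance.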